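`CC[C:3](CC)=[C:4]=O.[CH:7]#[CH:8]`

Which bonds have to be made here, and which give up order? Two new bonds, C3-C8 and C4-C7, have to be made, and you can read them off `CC[C:3](CC)=[C:4]=O.[CH:7]#[CH:8]>>CC[C:3]1(CC)[C:4](=O)[CH:7]=[CH:8]1`. As drawn, from left to right, this step is a [2+2] cycloaddition of a ketene with an alkyne to a cyclobutenone.

Now take the molecules one at a time. What is the left-hand partner? It is a ketene: C3 is double-bonded to C4, and C4 is double-bonded to an oxygen atom, which gives C4 two double bonds and no hydrogen. What sits on C3? Two ethyl groups, and C3 carries no hydrogen either. The right-hand partner is ethyne: C7 and C8 are joined by a triple bond, and each carries one hydrogen and no other group.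

Which ethyne carbon goes to which ketene carbon? As drawn, C7 and C8 bear the same substituent, and swapping them gives you the same molecule. The labels record one pairing: C3 bonds to C8, and C4 bonds to C7.

What happens to the bonds already there? C3-C4 drops to a single bond. C7-C8, a triple bond in the reactant, stands as a double bond in the product. No atom leaves.

What is new in the product? A four-membered ring of C3, C4, C7 and C8. C3 now bears its two ethyl groups and two ring bonds, C4 is a ring carbonyl carbon, and C7 and C8 each keep their hydrogen on the ring's double bond.

Both barriers are electronic energies in the gas phase, counted from the separated molecules, on geometries from B3LYP-D3(BJ)/def2-SVP. From M06-2X/def2-TZVP to ωB97M-V/def2-TZVP this step's barrier goes from 33.0 kcal/mol to 32.9 kcal/mol: by -0.1 kcal/mol. Of its class 51 steps are computed alike: for them that move has a median of -0.8 kcal/mol, and eight of ten lie between -1.4 kcal/mol and +0.3 kcal/mol: this step lies inside that span. The barrier at M06-2X/def2-TZVP with the class's median added came within 1.1 kcal/mol of the barrier at ωB97M-V/def2-TZVP in eight of ten or more of these steps: allow for as much on a next step of the class. For this step too the sum came within the allowance: 32.2 kcal/mol, 0.7 kcal/mol from its barrier at ωB97M-V/def2-TZVP; without the median added the miss is 0.1 kcal/mol; this step is itself among the 51 steps counted.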